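The forecaster could see two drawn reactants, two drawn products, and the bonds that change between them; it could see no geometry and no energy. The reactants are `N[N:8]=[CH2:5]` and `CC(N)[CH:1]=[CH2:4]`, the products `N[NH:8][CH3:5]` and `CC(N)[C:1]#[CH:4]`. In the alkene partner, H1 sits on C1 and H4 on C4, the two carbons of the double bond, and C1 also carries the carbon that bears a methyl and an amino group. In the other partner, N8 is doubly bonded to the methylene carbon C5 and singly bonded to an amino nitrogen. Between the reactant and product drawings, C1-H1 breaks and C4-H4 breaks, while N8-H1 forms and C5-H4 forms. The reacting atoms form a ring of six atoms at the transition state.

On the barrier, the forecaster reasoned that removing two hydrogens from an alkene should cost more than saturating the carbon-nitrogen double bond gives back. It thought that the amino group on N8 would stabilise the hydrazone and reduce that return further. The forecaster judged the vinylic bonds to hydrogen to be strong and the receiving double bond to be unactivated, and it assumed that the intrinsic barrier for a transfer of two hydrogens between closed-shell partners would be high. An energetically costly step should, the forecaster argued, have a late transition state, with the hydrogens expected nearer to the receiving atoms than to the carbons that give them up. For C1-H1 the forecaster reasoned that the lone pair on N8 and the neighbouring amino group would let this hydrogen move readily, so that the breaking bond should be considerably stretched. For C5-H4 it pictured a carbon-to-carbon transfer, and it expected the forming bond to be somewhat shorter than at the symmetric midpoint of such a transfer.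

The saddle point and the energies are the RGD1 data set's: electronic energies at B3LYP-D3/TZVP in the gas phase, each side as the set optimised it, each molecule on its own. The set assigned the saddle point to this reaction with a trained classifier and reports no path followed from it at a DFT level. Bond orders (Wiberg, IAO basis) and IAO charges are ours, at B3LYP-D3(BJ)/def2-SVP on the set's geometries.

The geometry comes first, beginning with the hydrogen exchanged between the two carbons. The optimised saddle point has C5-H4 at 1.34 Å at the transition state and C4-H4 at 1.39 Å. For the forming one of this pair, the forecast of 1.30 Å for C5-H4 is 0.04 Å shorter than the calculated value and counts as a hit. The hydrogen that goes from carbon to nitrogen is found with C1-H1 at 1.43 Å and N8-H1 at 1.22 Å. The forecast of 1.55 Å for C1-H1 is 0.12 Å longer than the calculated value and counts as a hit.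

Bond orders describe the same picture in another currency. On the forming side, the bond order of C5-H4 at the transition state, 0.51, and that of N8-H1, 0.55, are about the same. On the breaking side, the bond order of C4-H4 at the transition state, 0.43, is larger than that of C1-H1, 0.35. The two bonds that only change their order appear as C1-C4 with a bond order of 2.31 at the transition state and C5-N8 with a bond order of 1.30. Each transferred hydrogen can then be asked how its two bonds compare: at the transition state, C4-H4 and C5-H4 are about equally far along, and at the transition state, C1-H1 and N8-H1 are about equally far along. Over the whole ring, the four forming and breaking bonds have made 58% of their change in bond order on average at the transition state, and the calculation assigns a synchronicity of 0.96 at the transition state. As to where the saddle point stands between the two sides, the blind forecast that the transition state would be late does not hold: this is a central transition state.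

The energies remain. For the step as written, the data set yields a reaction energy that comes to 25.1 kcal/mol. The back reaction has a 37.8 kcal/mol reverse barrier above the separate products. In the forward direction the computed energies give a barrier of 62.8 kcal/mol above the separate reactants. Against this figure, the blind forecast of 72.0 kcal/mol for the barrier lies 9.2 kcal/mol over the calculated value.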